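The forecaster had the drawing and the list of bonds that change, and it saw no number from the calculation. The step as drawn is `C/[CH:1]=[CH:2]/[CH:7]=[CH:8]/Cl.C1CC([CH:5]=[O:3])C1>>C[C@H:1]1[CH:2]=[CH:7][C@@H:8](Cl)[O:3][C@@H:5]1C1CCC1`. As drawn, from left to right, this step is a hetero-Diels-Alder reaction of a diene with a heterodienophile. Partner A is `C/[CH:1]=[CH:2]/[CH:7]=[CH:8]/Cl`, which bears C1, C2, C7 and C8, and partner B is `[O:3]=[CH:5]C1CCC1`, which bears O3 and C5.

Anyone at the bench can read the rest off the structures. C1 carries a methyl group and C8 carries a chlorine, and these two carbons are the ends of the chain C1, C2, C7, C8. C5 is the aldehyde carbon, it carries the cyclobutyl group, and it is double-bonded to O3. Two bonds form, C1-C5 and C8-O3, and a six-membered ring closes with O3 in it. C2-C7 rises to a double bond. C1-C2 and C7-C8 drop to single bonds, and C5-O3 drops to a single bond as well.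

The forecaster reasoned that C5 would be the electrophilic site and that C1 should reach it ahead of the oxygen end. The forecaster thought the chlorine would help positive character at C8 only modestly, so the oxygen end should close behind the carbon end. The forecaster expected C1-C5 to be fairly advanced at the transition state, while C8-O3 should still be long. It reasoned that carbon-oxygen bonds would form late in such additions, and that the chlorine-bearing carbon would resist pyramidalising until C1-C5 was well developed. The forecaster reasoned that a well-formed carbon-carbon bond and a mostly absent carbon-oxygen bond would place the geometry between reactants and product, central overall. The forecaster judged the aldehyde and the chlorinated diene a mismatched, sluggish pair with no catalyst. It expected the free-energy barrier to carry the cost of bringing two molecules together.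

In the calculation the reacting atoms form a ring of six atoms at an exo transition state, a saddle point with a single imaginary frequency of 538i cm-1. The carbon end of that ring comes first here, and the optimised structure has a C1-C5 distance of 2.06 Å at the transition state. The forecast of 2.10 Å for C1-C5 proved 0.04 Å too long, which counts as a hit. At the oxygen end the same structure has a C8-O3 distance of 1.98 Å. The forecast of 2.60 Å for C8-O3 proved 0.62 Å too long. For scale, the finished ring has a C1-C5 distance of 1.54 Å at the product end of the path and a C8-O3 distance of 1.36 Å.

Distances tell one part of the story, and bond orders tell another. Charges are IAO charges and bond orders are Wiberg bond orders in the IAO basis, at B3LYP-D3(BJ)/def2-SVP. The saddle point carries a C1-C5 bond order of 0.47 at the transition state and a C8-O3 bond order of 0.37. C1-C5 stands at 48% of its change in bond order, and C8-O3 stands at 35% of its change in bond order. The two forming bonds have made 41% of their change in bond order on average. The computed structure also has a synchronicity of 0.84 at the transition state. The blind forecast that the transition state would be central holds: the transition state is central.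

Inside partner A, the saddle point shows a C2-C7 bond order of 1.46 at the transition state, a C1-C2 bond order of 1.37 and a C7-C8 bond order of 1.39. The old carbonyl stands at a C5-O3 bond order of 1.40. Between the partners, partner A has given up 0.21 e of charge at the transition state and partner B has taken up 0.21 e of charge at the transition state. On the frontier orbitals, the gap from the HOMO of partner A to the LUMO of partner B at B3LYP-D3(BJ)/def2-SVP, 5.4 eV, is smaller than the gap from the HOMO of partner B to the LUMO of partner A at B3LYP-D3(BJ)/def2-SVP, 5.9 eV.

That leaves the cost of getting there. Energies are given in free energy (low modes after Grimme, 1 M) at PBE0-D3(BJ)/def2-SVP//B3LYP-D3(BJ)/def2-SVP in the gas phase and a barrier is counted from the separated molecules, unless something else is named. The whole step comes out with a reaction energy of -19.7 kcal/mol between the separate, relaxed molecules of the two sides, in free energy (low modes after Grimme, 1 M) at PBE0-D3(BJ)/def2-SVP//B3LYP-D3(BJ)/def2-SVP in the gas phase. The 28.0 kcal/mol of electronic energy to distort partner A, the 15.2 kcal/mol of electronic energy to distort partner B and the electronic interaction energy of -21.3 kcal/mol between them add up to the barrier of 21.9 kcal/mol in electronic energy above the separated molecules at B3LYP-D3(BJ)/def2-SVP in the gas phase. One set of structures, the saddle point and the minima on both sides as optimised at B3LYP-D3(BJ)/def2-SVP, gives a barrier in free energy (low modes after Grimme, 1 M) above the separated molecules in the gas phase of 36.3 kcal/mol at B3LYP-D3(BJ)/def2-SVP, 40.1 kcal/mol at B3LYP-D3(BJ)/def2-TZVP, 37.0 kcal/mol at PBE0-D3(BJ)/def2-TZVP, 39.7 kcal/mol at ωB97X-D/def2-SVP and 34.3 kcal/mol at PBE0-D3(BJ)/def2-SVP. The blind forecast of 30.0 kcal/mol for the barrier in free energy (low modes after Grimme, 1 M) above the separated molecules at PBE0-D3(BJ)/def2-SVP//B3LYP-D3(BJ)/def2-SVP in the gas phase proved 4.3 kcal/mol too low.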